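Let us start with what the forecaster has on the board: the drawn structures, the bonds that change, the level and the medium. It has no energy, no length and no charge from the calculation. We draw the same thing, `C1CC1[N+:2](=[CH2:3])[O-:5].C[C:6](C)=[CH:8]OC(F)(F)F>>C[C:6]1(C)[O:5][N:2](C2CC2)[CH2:3][C@@H:8]1OC(F)(F)F`, and read it from left to right.

As drawn, from left to right, this step is a 1,3-dipolar cycloaddition of a nitrone to an alkene. Partner A is `[CH2:3]=[N+:2]([O-:5])C1CC1`, which bears N2, C3 and O5, and partner B is `C[C:6](C)=[CH:8]OC(F)(F)F`, which bears C6 and C8.

What can we read off the drawing? N2 carries a cyclopropyl ring, a methylene end in C3 and the oxygen O5, which bears the formal negative charge. On the other molecule, C6 carries two methyl groups, while C8 carries a hydrogen and the trifluoromethoxy group. Two bonds form, C3-C8 and O5-C6. C3-N2 drops to a single bond, and so does C8-C6. The product ring holds five atoms: O5, N2, C3, C8 and C6.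

Now the forecaster's reasoning, and first the two new bonds. The forecaster reasoned that the unsubstituted carbon C3 would be the most open terminus and would lead the bond formation. It reasoned that O5 would have to reach a carbon carrying two methyl groups. It also thought that C6 would be the electron-rich end of the alkene, and that the weakly nucleophilic oxygen would be a poor match for it. The forecaster expected a clearly asynchronous transition state, with the carbon-carbon bond ahead and the carbon-oxygen bond still long.

How high should the barrier be? The forecaster argued that the trifluoromethyl group would drain the donation from the ether oxygen, and that the alkene would be only mildly activated. It reasoned that the unsubstituted nitrone carbon would keep the intrinsic barrier in check. It thought that the trisubstituted alkene and the freedom lost in a bimolecular step would push the free-energy barrier upward.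

And where on the path should the transition state lie? The forecaster concluded that it would be early because the partial bonds would be far from their product lengths and the two fragments would still be largely intact.

Now we walk through the same questions with the calculation in hand. The path runs in one stage, and the saddle point has a single imaginary frequency of 417i cm-1. The transition state is endo, with the five reacting atoms in a ring. Of the stretching of the two forming bonds in the imaginary mode, C3-C8 makes up 65%.

We look at the carbon-carbon contact and find a C3-C8 distance of 2.15 Å at the transition state. The forecast of 2.15 Å for C3-C8 was exactly right, which counts as a hit.

The carbon-oxygen contact comes in with an O5-C6 distance of 2.13 Å. The forecast of 2.40 Å for O5-C6 was 0.27 Å too long.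

The closed ring then has a C3-C8 distance of 1.54 Å at the product end of the path and an O5-C6 distance of 1.45 Å.

To see how far the bonding has come, we need one convention on the board. Charges are IAO charges and bond orders are Wiberg bond orders in the IAO basis, at B3LYP-D3(BJ)/def2-SVP. The two new contacts carry a C3-C8 bond order of 0.40 at the transition state and an O5-C6 bond order of 0.32. In the bonds of the two partners we find a C3-N2 bond order of 1.37, a C8-C6 bond order of 1.44 and an N2-O5 bond order of 1.20. On average the two forming bonds stand at 38% of their change in bond order. The blind forecast that the transition state would be early holds: the transition state is early.

The frontier orbitals of the two partners come next. The gap from the HOMO of partner B to the LUMO of partner A at B3LYP-D3(BJ)/def2-SVP, 6.0 eV, is smaller than the gap from the HOMO of partner A to the LUMO of partner B at B3LYP-D3(BJ)/def2-SVP, 6.3 eV.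

Then we come to the energies. What follows is free energy (harmonic, 1 atm) at ωB97M-V/def2-TZVP on geometries from B3LYP-D3(BJ)/def2-SVP in the gas phase, with each barrier counted from the separated molecules, wherever nothing else is named. We begin with the cost of bending each partner into its saddle-point shape. The electronic distortion energy of partner A at B3LYP-D3(BJ)/def2-SVP in the gas phase, 18.7 kcal/mol, is larger than that of partner B, 12.3 kcal/mol. The contact between the bent partners enters the account as well: the 18.7 kcal/mol of electronic energy to distort partner A, the 12.3 kcal/mol of electronic energy to distort partner B and the electronic interaction energy of -20.3 kcal/mol between them add up to the barrier of 10.7 kcal/mol in electronic energy above the separated molecules at B3LYP-D3(BJ)/def2-SVP in the gas phase.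

For the step as a whole, the calculation arrives at a -18.7 kcal/mol reaction energy in free energy (harmonic, 1 atm) between the separate, relaxed molecules of the two sides at ωB97M-V/def2-TZVP//B3LYP-D3(BJ)/def2-SVP in the gas phase. The climb from the separated partners comes out as a barrier of 31.0 kcal/mol in free energy (harmonic, 1 atm) above the separated molecules at ωB97M-V/def2-TZVP//B3LYP-D3(BJ)/def2-SVP in the gas phase. The blind forecast of 27.5 kcal/mol for the barrier in free energy (harmonic, 1 atm) above the separated molecules at ωB97M-V/def2-TZVP//B3LYP-D3(BJ)/def2-SVP in the gas phase was 3.5 kcal/mol too low.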